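`[CH2:2]=[NH+:3][CH2-:9].CC(C)(C)O[C:8](C)=[CH2:1]`

Good morning, everyone. Two bonds have to be made in this step, C2-C1 and C9-C8, and you can see both in the reaction as drawn: `[CH2:2]=[NH+:3][CH2-:9].CC(C)(C)O[C:8](C)=[CH2:1]>>CC(C)(C)O[C@@:8]1(C)[CH2:9][NH:3][CH2:2][CH2:1]1`. Nothing in the drawing has to break outright, but two double bonds are spent: C2-N3 drops to a single bond, and C1-C8 drops to a single bond. The step drawn here, read from left to right, is a 1,3-dipolar cycloaddition of an azomethine ylide to an alkene.

Take the dipole, `[CH2:2]=[NH+:3][CH2-:9]`. Its three heavy atoms run in a chain: C2 is a methylene carbon joined by a double bond to N3, N3 carries one hydrogen and a formal plus charge, and C9 is a methylene carbon with a formal minus charge, joined to N3 by a single bond. So the two ends of that chain are C2 and C9, and those are the atoms that must find new partners.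

Now the other partner, `CC(C)(C)O[C:8](C)=[CH2:1]`. C1 is its terminal methylene carbon. C8 is the inner alkene carbon, and it bears a methyl group and a tert-butoxy group. Those two alkene carbons are the atoms that receive C2 and C9.

Follow the labels through and you reach `CC(C)(C)O[C@:8]1(C)[CH2:1][CH2:2][NH:3][CH2:9]1`. There C8 is joined to C9 and C1 is joined to C2, so a ring of five atoms closes: C8, C9, N3, C2, C1. C8 keeps its methyl group and its oxygen, and N3 now stands as a neutral ring nitrogen with its hydrogen. The path you are about to walk is the exo one, with the methyl group on C8 as the reference.

With the structures in hand, you want numbers. Energies are given in electronic energy at B3LYP-D3(BJ)/def2-SVP in the gas phase and a barrier is counted from the complex of the two partners, unless something else is named. Bond orders are Wiberg bond orders in the IAO basis and charges are IAO charges.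

Now walk the path with your eye on C2-C1 and C9-C8: the point at 4% of the stretch of the path in which the bonds change has an electronic energy at B3LYP-D3(BJ)/def2-SVP in the gas phase of 9.2 kcal/mol above the complex of the two partners, with 2.92 Å for C2-C1 (bond order 0.06), 2.84 Å for C9-C8 (0.05).

Where does the transition state lie? The transition state is reached at 41% of the stretch of the path in which the bonds change. And how high is the climb? The calculation gives a barrier that comes to 13.4 kcal/mol in electronic energy above the complex of the two partners at B3LYP-D3(BJ)/def2-SVP in the gas phase. Right beside it stands a barrier that comes to 12.0 kcal/mol in electronic energy above the complex of the two partners at ωB97M-V/def2-TZVP//B3LYP-D3(BJ)/def2-SVP in the gas phase.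

How far have the two forming bonds come there? The two forming bonds have made 27% of their change in bond order at the transition state, on average: by that measure (under 40% early, over 60% late) it is early; where it lies on the way, in per cent of the stretch, is another measure. Along the path the bonds change in one stage.

Now look once more at C2, C9 and their partners C1 and C8: the point at 76% of the stretch of the path in which the bonds change has an electronic energy at B3LYP-D3(BJ)/def2-SVP in the gas phase of 7.8 kcal/mol below the complex of the two partners, with 2.06 Å for C2-C1 (bond order 0.77), 1.93 Å for C9-C8 (0.74).

At 76% of that stretch the path is not yet at its end: the energy there lies 41.5 kcal/mol above the minimum at the product end of the path. From end to end you have a reaction energy that comes to -49.3 kcal/mol in electronic energy between the minima at the two ends of the path at B3LYP-D3(BJ)/def2-SVP in the gas phase. For steps of this kind the more reliable ωB97M-V/def2-TZVP puts the reaction energy about 9 kcal/mol lower than B3LYP-D3(BJ)/def2-SVP does, which would make it about -58 kcal/mol for this step.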